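In `C[n:6]1[n:9][n:5][c:7](-c2ccccc2C2CC2)[n:8]1>>C[N-:6][N+:8]#[C:7]c1ccccc1C1CC1.[N:9]#[N:5]` the bonds to break are C7-N5 and N6-N9, and the bonds to be made up to triple bonds are C7-N8 and N9-N5. The step drawn here, read from left to right, is a loss of dinitrogen from a 2,5-disubstituted tetrazole to a nitrile imine.

What is the reactant? `C[n:6]1[n:9][n:5][c:7](-c2ccccc2C2CC2)[n:8]1` is a tetrazole, a five-membered ring of four nitrogens and one carbon. Going round the ring by label, the atoms run N6, N9, N5, C7, N8 and back to N6.

What sits on the reacting atoms? N6 carries a methyl group. C7 carries a benzene ring, and that benzene ring has a cyclopropyl group on the carbon next to the one bonded to C7. N9, N5 and N8 carry no substituent. The benzene ring and the cyclopropyl group hold none of the bonds that change.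

Does any bond form between atoms that are apart in the reactant? None does. All four changes lie on bonds of the tetrazole ring. The fifth ring bond, which joins N6 to N8, stays in place.

What comes out once the ring is cut at two places? Breaking C7-N5 and N6-N9 leaves two fragments. One is `[N:9]#[N:5]`, the dinitrogen molecule made of N9 and N5, joined by a new triple bond. The other is the open chain `C[N-:6][N+:8]#[C:7]c1ccccc1C1CC1`. Its new feature is the triple bond between C7 and N8: N8 now bears a formal positive charge, N6 keeps its methyl group and bears a formal negative charge, and C7 keeps its substituted benzene ring.

Gas phase, electronic energies, barriers from the reactant at its lowest located minimum; the geometries come from B3LYP-D3(BJ)/def2-SVP.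

Between B3LYP-D3(BJ)/def2-SVP and B3LYP-D3(BJ)/def2-TZVP this step's barrier moves by -4.0 kcal/mol: from 42.8 kcal/mol to 38.8 kcal/mol. Among the 125 steps of its class computed alike the median move is -3.5 kcal/mol; between -3.8 kcal/mol and -3.2 kcal/mol lie eight of ten: this step lies under the lower end of that span. What to allow for on a next step of this class computed alike: 0.3 kcal/mol around the barrier at B3LYP-D3(BJ)/def2-SVP with the class's median added, as in eight of ten or more of these steps. For this step the sum is 39.3 kcal/mol and the barrier at B3LYP-D3(BJ)/def2-TZVP 38.8 kcal/mol: 0.5 kcal/mol apart, outside the allowance.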